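The forecaster saw the structures, the bonds that change, the level and the medium. It saw no number from the calculation. I begin with the same drawing: `[O-][N+](=O)c1c([nH]c(=O)[nH]c1[C@]([NH+:8]1CCCC1)([O-:1])OCC(F)(F)F)=O.c1ccc[nH:5][c:9]1=[O:4]>>[N+](c1c([nH]c([nH]c1=O)=O)[C@@](OCC(F)(F)F)([OH:1])[N:8]1CCCC1)(=O)[O-].[c:9]1([OH:4])cccc[n:5]1`.

In kind, the step is a proton relay via 2-pyridone that turns a zwitterionic tetrahedral adduct into the neutral one.

I read the left side. One carbon holds O1, N8, the trifluoroethoxy group and a ring that bears a nitro group. O1 carries the formal negative charge. N8 carries H8 and the formal positive charge, and it sits in a five-membered ring. In the pyridone, N5 carries H5 and C9 carries O4. On the right side, the former H5 sits on O1 and the former H8 sits on O4. So two bonds form, O1-H5 and H8-O4, and two break, N8-H8 and N5-H5.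

Now the forecast. The forecaster reasoned that separated charges on adjacent groups would be very unstable in the gas phase. It reasoned that the alkoxide would remain a strong base compared with the pyridone nitrogen. The electron-poor ring and the trifluoroethoxy group should temper that basicity only somewhat. The forecaster mistakenly judged the ammonium a strong acid compared with the protonated carbonyl oxygen, which is in fact the stronger acid. It concluded that both transfers would be strongly favoured. The forecaster expected the partners to be tightly bound to begin with. It expected a barrier whose main cost would be slight distortion of the ring and a momentary redistribution of charge.

The forecaster thought the alkoxide would pull H5 first because it should be the most basic site. The developing pyridonate anion should then make O4 a better acceptor. So N5-H5 should be clearly stretched at the saddle point. The forecaster expected N8-H8 to be stretched less, because the ammonium proton should follow once O4 had gained charge.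

I commit to nothing further and turn to the calculation.

A neural network potential named OrbMol v2 produced structures and energies.

Gas-phase electronic energy is meant, counted from the minimum at the start of the path; in that minimum the molecules lie together as one complex.

How high is the step? The computation returns a barrier of 5.4 kcal/mol. The blind forecast of 2.5 kcal/mol for the barrier was 2.9 kcal/mol too low. A single arrangement and conformer of the partners was followed, and a lower one is not ruled out.

Next comes a reaction energy of -1.9 kcal/mol, from one end of the path to the other, with the products still together as one complex.

Now the geometry, one hydrogen at a time. I take H8 and its bond to N8. The reactant has N8-H8 measuring 1.05 Å at the path's reactant end. The saddle point has N8-H8 of length 1.34 Å at the saddle. The guess of 1.15 Å for N8-H8 was 0.19 Å too short.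

The new partner of H8 is O4. The saddle point shows H8-O4 at 1.17 Å at the saddle point. The product shows H8-O4 of length 0.99 Å at the end of the path.

The other new bond is O1-H5. Here the saddle point shows O1-H5 at 1.35 Å at the saddle point, and the product shows an O1-H5 separation of 1.00 Å at the path's end. I set the two new bonds side by side: H8-O4 at the saddle point, 1.17 Å, is shorter than O1-H5, 1.35 Å.

Bond orders give me a second view of the same picture. The Wiberg bond orders are those of GFN2-xTB. The two forming bonds show an O1-H5 bond order of 0.26 at the saddle point and an H8-O4 bond order of 0.50. The two breaking bonds show an N8-H8 bond order of 0.37 and an N5-H5 bond order of 0.61. In the pyridone ring I note an O4-C9 bond order of 1.28.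

One bond remains, the one that holds H5 on N5. The reactant has N5-H5 at 1.04 Å at the path's start. The saddle point has N5-H5 measuring 1.15 Å in the transition state. The guess of 1.30 Å for N5-H5 turned out 0.15 Å too long. The potential approximates ωB97M-V/def2-TZVPD. One shift fitted to DFT on related steps lowered the energy of the saddle point by three tenths of a kcal/mol. The electronic energies include no zero-point energy, and a hydrogen moves in this step.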